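`C/[N:5]=[N+:6](\C)[N-:4]C(=O)C(F)(F)F.C/[CH:3]=[CH:7]/OC(F)(F)F`

Five atoms react in this case, and each of them carries one group that can be read off the drawing. In the nitrogen partner, N5 and N6 each bear a methyl group and N4 bears a trifluoroacetyl group, attached through its carbonyl carbon. In the carbon partner, C3 bears a methyl group and C7 a trifluoromethoxy group, attached through its oxygen, and each of these two carbons also carries one hydrogen. The reaction as drawn is `C/[N:5]=[N+:6](\C)[N-:4]C(=O)C(F)(F)F.C/[CH:3]=[CH:7]/OC(F)(F)F>>C[N:5]1[N:6](C)[N:4](C(=O)C(F)(F)F)[C@H:7](OC(F)(F)F)[C@H:3]1C`.

The three nitrogens form an open chain, running N5, N6, N4. N5 is doubly bonded to N6, N6 bears a formal positive charge and N4 a formal negative charge, so the trifluoroacetyl group stands on the negative end of the chain. The carbon partner `C/[CH:3]=[CH:7]/OC(F)(F)F` has one double bond, C3-C7, and its two ends carry different groups. In the product `C[C@@H:3]1[C@@H:7](OC(F)(F)F)[N:4](C(=O)C(F)(F)F)[N:6](C)[N:5]1C`, N5 is bonded to C3 and N4 is bonded to C7, and the chain has closed onto the former double bond. This gives a saturated five-membered ring of three nitrogens and two carbons. Read round the ring, the atoms run N5, N6, N4, C7, C3. Every substituent stays on its original atom: the two fluorinated groups now stand on the neighbouring ring atoms N4 and C7, and the methyl groups of C3 and N5 are neighbours as well. The product is drawn with no formal charges, and C3 and C7 are drawn as stereocentres. Both new bonds belong to this one reaction step, and the calculation describes its transition state as endo. Endo and exo go by the alkene's methyl group here, and not by its ether group.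

No structure was relaxed in a solvent: each number there rests on single points at the gas-phase geometries and is set against the gas phase; energies are electronic, at B3LYP-D3(BJ)/def2-SVP, the barrier counted from the complex of the two partners; 0.5 kcal/mol or less counts as about the same. For this endo saddle point the calculation finds a barrier of 13.8 kcal/mol in the gas phase. With the conductor-like model, acetonitrile raises the barrier by 3.6 kcal/mol; toluene raises it by 2.0 kcal/mol. With SMD, acetonitrile raises the barrier by 3.5 kcal/mol; toluene raises it by 1.2 kcal/mol. For toluene SMD leaves the barrier 0.8 kcal/mol below the conductor-like model's, the larger of the two gaps between the models. By charge is meant the IAO charge. The labelled atoms are N4, N5 and N6 of the nitrogen chain and C3 and C7 of the carbon partner; at them N5-C3 forms, N4-C7 forms, N5-N6 drops to a single bond and C3-C7 drops to a single bond. At the transition state the labelled atoms bear 0.19 e less charge, signs aside, than at the reactant end of the path. In every 100 steps computed alike whose labelled atoms bear over 0.10 e less charge, signs aside, at the transition state, acetonitrile in the conductor-like model lowers the barrier in 31, raises it in 34 and leaves it about the same in 35: this step belongs to the 34 with the higher barrier; in SMD acetonitrile raises this step's barrier.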